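The forecaster could see the drawn structures and the bonds that change, and it could see no number of the calculation. The reaction as drawn is `C[N+:2](=[CH2:7])[CH2-:5].C[C:8]#[C:4]c1ccccc1Cl>>C[N:2]1[CH2:7][C:8](C)=[C:4](c2ccccc2Cl)[CH2:5]1`. As drawn, from left to right, this step is a 1,3-dipolar cycloaddition of an azomethine ylide to an alkyne. Partner A is `[CH2:7]=[N+:2]([CH2-:5])C`, which bears N2, C5 and C7, and partner B is `C[C:8]#[C:4]c1ccccc1Cl`, which bears C4 and C8.

Partner A has a methyl group on N2, a double bond from N2 to C7, a formal positive charge on N2 and a formal negative charge on C5. Partner B has a carbon-carbon triple bond between C8 and C4, with a methyl group on C8 and an ortho-chlorophenyl group on C4. Two bonds form, C7-C8 and C5-C4, and they close a five-membered ring of N2, C5, C4, C8 and C7. In the product C7-N2 drops to a single bond and C8-C4 drops to a double bond, and N2 keeps its methyl group.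

The forecaster reasoned that partner A would be very electron-rich, with a small gap to its empty orbital. It expected the filled orbital of partner A to drive the reaction against the empty orbital of partner B. The forecaster judged partner B to be only modestly activated, since neither its methyl group nor its aryl ring should withdraw electrons strongly. The electronic barrier should then be small, but the forecaster reasoned that bringing two molecules together would carry a large entropic cost in free energy.

The forecaster reasoned that C5 and C7 were equivalent, so that any difference between the forming bonds would have to come from partner B. Attack at C8 should meet less hindrance than attack at C4 next to the aryl ring. That attack should also leave the developing negative character on C4, where the aryl ring could delocalize it. The forecaster concluded that C7-C8 would be the shorter bond at the transition state and that C5-C4 would stay longer. It expected a strongly exothermic step, since two sigma bonds would be built at the expense of one pi bond and the ylide. The forecaster inferred that the transition state should therefore sit early, with both forming bonds still long.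

In the calculation the path has a single stage, and the saddle point on it has a single imaginary frequency of 233i cm-1. Of the stretching of the two forming bonds in the imaginary mode, C7-C8 makes up 72%, and of the stretching of the two forming bonds in the imaginary mode, C5-C4 makes up 28%. The optimised structure has C7-C8 at 2.42 Å at the transition state; the forecast of 2.25 Å for C7-C8 turned out 0.17 Å too short. For the second new bond the same structure has C5-C4 at 2.65 Å; the forecast of 2.45 Å for C5-C4 turned out 0.20 Å too short. The ring of the product then has C7-C8 at 1.52 Å at the product end of the path and C5-C4 at 1.52 Å.

The electrons give a second view of the saddle point, and the bond orders are of Wiberg's kind, in the IAO basis and the charges are IAO charges, at B3LYP-D3(BJ)/def2-SVP. The two new bonds show a C7-C8 bond order of 0.22 at the transition state and a C5-C4 bond order of 0.14. The bonds already present in the two partners carry a C8-C4 bond order of 2.52, a C7-N2 bond order of 1.32 and an N2-C5 bond order of 1.40. Set against the two ends of the path, C7-C8 stands at 21% of its change in bond order, and C5-C4 stands at 13% of its change in bond order. On average the two forming bonds stand at 17% of their change in bond order, with a synchronicity of 0.77 at the transition state. On the look of the saddle point, the blind forecast that the transition state would be early holds: the transition state is early.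

Electrons also pass between the molecules: partner A has given up 0.18 e of charge at the transition state, and partner B has taken up 0.18 e of charge at the transition state. At one terminal carbon of partner A the path opens with a charge of -0.39 e on C7 at the reactant end of the path and comes to a charge of -0.31 e on C7 at the transition state. At the other terminal carbon it opens with a charge of -0.36 e on C5 at the reactant end of the path and comes to a charge of -0.29 e on C5 at the transition state. The frontier orbitals of the separate partners include the HOMO of partner A at -4.2 eV at B3LYP-D3(BJ)/def2-SVP and the LUMO of partner B at -1.1 eV at B3LYP-D3(BJ)/def2-SVP. The gap from the HOMO of partner B to the LUMO of partner A at B3LYP-D3(BJ)/def2-SVP, 6.3 eV, is larger than the gap from the HOMO of partner A to the LUMO of partner B at B3LYP-D3(BJ)/def2-SVP, 3.1 eV.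

The energies come next, and here the level is ωB97M-V/def2-TZVP//B3LYP-D3(BJ)/def2-SVP in the gas phase, energies are told in free energy (harmonic, 1 M) and a barrier is measured from the separated molecules, save where something else is named. Deforming each partner has a price, and the electronic distortion energy of partner A at B3LYP-D3(BJ)/def2-SVP in the gas phase, 3.7 kcal/mol, is smaller than that of partner B, 6.2 kcal/mol. Against this stands an electronic interaction energy of -15.0 kcal/mol between the two distorted partners at the transition state at B3LYP-D3(BJ)/def2-SVP in the gas phase. The whole step has a -66.9 kcal/mol reaction energy in free energy (harmonic, 1 M) between the separate, relaxed molecules of the two sides at ωB97M-V/def2-TZVP//B3LYP-D3(BJ)/def2-SVP in the gas phase. The computed path to the saddle point has a barrier that comes to 12.1 kcal/mol in free energy (harmonic, 1 M) above the separated molecules at ωB97M-V/def2-TZVP//B3LYP-D3(BJ)/def2-SVP in the gas phase; the blind forecast of 15.0 kcal/mol for the barrier in free energy (harmonic, 1 M) above the separated molecules at ωB97M-V/def2-TZVP//B3LYP-D3(BJ)/def2-SVP in the gas phase turned out 2.9 kcal/mol too high.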